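Look at the two molecules before you think about any energy. The first is `CC(C)C`, with labels `C[CH:7](C)[CH3:2]`. C7 is the central carbon: it bears H7, two methyl groups that take no part, and the methyl carbon C2, one of whose hydrogens is H2. The second is `N/C=C\O`, with labels `N/[CH:9]=[CH:1]\O`. Here C9 and C1 are joined by a double bond; C9 carries the amino group and C1 the hydroxyl group.

What has to happen to reach `[CH2:2]=[C:7](C)C` and `N[CH2:9][CH2:1]O`? Two hydrogens change owner. C2-H2 breaks and C7-H7 breaks. On the other molecule C9-H2 forms and C1-H7 forms. C7-C2 rises to a double bond, and C9-C1 drops to a single bond. You see that the hydrogen from the methyl carbon goes to the carbon with the amino group, and the hydrogen from the central carbon goes to the carbon with the hydroxyl group.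

Which atoms are involved at the saddle point? Count them: C7, C2, H2, C9, C1, H7. At the transition state these reacting atoms form a ring of six.

Now you can ask about energies, and you need a convention. For what comes next, the level is B3LYP-D3(BJ)/def2-SVP in the gas phase and the energies are given in electronic energy, unless something else is named; a barrier is counted from the separated molecules. The saddle point and the minima on both sides were optimised at that level; each of the other levels is a single point on those geometries.

How high is the barrier, and how does the number depend on the level that you name with it? How much of it belongs to the dispersion term? Let us take the levels one by one.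

For the geometry's own level the result is a barrier of 48.4 kcal/mol in electronic energy above the separated molecules at B3LYP-D3(BJ)/def2-SVP in the gas phase. With the dispersion term left out you get a barrier of 54.4 kcal/mol in electronic energy above the separated molecules at B3LYP/def2-SVP//B3LYP-D3(BJ)/def2-SVP in the gas phase. The next level yields a barrier of 57.3 kcal/mol in electronic energy above the separated molecules at M06-2X/def2-TZVP//B3LYP-D3(BJ)/def2-SVP in the gas phase. The fourth level yields a barrier of 57.5 kcal/mol in electronic energy above the separated molecules at ωB97M-V/def2-TZVP//B3LYP-D3(BJ)/def2-SVP in the gas phase.

And the reaction energy? The computed value is a reaction energy of 6.8 kcal/mol in electronic energy between the separate, relaxed molecules of the two sides at B3LYP-D3(BJ)/def2-SVP in the gas phase. Then comes a reaction energy of 6.6 kcal/mol in electronic energy between the separate, relaxed molecules of the two sides at B3LYP/def2-SVP//B3LYP-D3(BJ)/def2-SVP in the gas phase. After it stands a reaction energy of 4.9 kcal/mol in electronic energy between the separate, relaxed molecules of the two sides at M06-2X/def2-TZVP//B3LYP-D3(BJ)/def2-SVP in the gas phase. The series closes with a reaction energy of 5.2 kcal/mol in electronic energy between the separate, relaxed molecules of the two sides at ωB97M-V/def2-TZVP//B3LYP-D3(BJ)/def2-SVP in the gas phase.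

Only now turn to the shifts of the barrier. As for the dispersion term, at B3LYP-D3(BJ)/def2-SVP, in electronic energy, the D3(BJ) dispersion term lowers the barrier, counted from the separated molecules, by 6.0 kcal/mol. Next, going from B3LYP-D3(BJ)/def2-SVP to M06-2X/def2-TZVP//B3LYP-D3(BJ)/def2-SVP, in electronic energy in the gas phase, raises the barrier, counted from the separated molecules, by 8.9 kcal/mol. Finally, going from B3LYP-D3(BJ)/def2-SVP to ωB97M-V/def2-TZVP//B3LYP-D3(BJ)/def2-SVP, in electronic energy in the gas phase, raises the barrier, counted from the separated molecules, by 9.0 kcal/mol.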